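`CC(=O)/[CH:6]=[CH:4]/[CH:9]=[CH2:3].Fc1cc(F)cc([CH:7]=[O:1])c1`

One group changes, and I start there. On C6 of the diene, the acetyl member carries an acetyl group and the methylthio member a methylthio group. The aldehyde partner is the same in both. I write both reactions out. The acetyl member: `CC(=O)/[CH:6]=[CH:4]/[CH:9]=[CH2:3].Fc1cc(F)cc([CH:7]=[O:1])c1>>CC(=O)[C@@H:6]1[CH:4]=[CH:9][CH2:3][C@@H:7](c2cc(F)cc(F)c2)[O:1]1`. The methylthio member: `CS/[CH:6]=[CH:4]/[CH:9]=[CH2:3].Fc1cc(F)cc([CH:7]=[O:1])c1>>CS[C@H:6]1[CH:4]=[CH:9][CH2:3][C@H:7](c2cc(F)cc(F)c2)[O:1]1`.

Now I read the labels. C3 is the methylene end of the diene and C7 is the aldehyde carbon, so C3-C7 forms. O1 is the aldehyde oxygen and C6 is the other diene end, so C6-O1 forms. Two bonds form, and the product ring holds six atoms: O1, C6, C4, C9, C3 and C7. C9-C4 rises to a double bond. C3-C9 and C4-C6 drop to single bonds. C7-O1 drops to a single bond too.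

Where does the change sit? Directly on C6, an atom that gains a bond. The group stands on neither C3 nor C7.

I have three questions. How high is the barrier in each member? How far has each new bond come at the transition state? What charge sits on the reacting atoms?

I need energies now. Unless something else is named, an energy here is an electronic energy at ωB97M-V/def2-TZVP on geometries from B3LYP-D3(BJ)/def2-SVP in the gas phase and a barrier is counted from the separated molecules. The members are compared by their exo transition states, and the endo ones are left out. I take the barriers straight away. From the methylthio member to the acetyl member the barrier in electronic energy above the separated molecules at ωB97M-V/def2-TZVP//B3LYP-D3(BJ)/def2-SVP in the gas phase goes up by 5.4 kcal/mol, from 20.7 kcal/mol to 26.1 kcal/mol.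

Now I go inside the two transition states. The changed atom is C6. The bond to ask about next is C6-O1. By bond order is meant the Wiberg bond order in the IAO basis, by charge the IAO charge, at B3LYP-D3(BJ)/def2-SVP. How far has C6-O1 come in each member? In the computed structures, the share of its change in bond order that C6-O1 has made at the transition state of the acetyl member, 40%, is larger than that at the transition state of the methylthio member, 31%. I stay with the methylthio member and set its two new bonds side by side. At the transition state of the methylthio member, C6-O1 is less advanced than C3-C7.

Now the other new bond, C3-C7, with its two carbons. The two members are about the same in the share of its change in bond order that C3-C7 has made, the charge on C3 and the charge on C7, all at the transition state. I leave that there and go back to the changed atom. What charge does C6 carry? The charge on C6 at the transition state of the acetyl member, -0.03 e, is more positive than that at the transition state of the methylthio member, -0.12 e.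

Where on the path do the saddle points stand? The transition state is central in both members. Where does the step end? I set the products against the starting molecules. The reaction energy in electronic energy between the separate, relaxed molecules of the two sides at ωB97M-V/def2-TZVP//B3LYP-D3(BJ)/def2-SVP in the gas phase for the acetyl member, -23.4 kcal/mol, is higher than that for the methylthio member, -28.3 kcal/mol.

One reacting atom remains, the oxygen that takes up the bond to C6. The charge on O1 at the transition state of the acetyl member, -0.45 e, is more positive than that at the transition state of the methylthio member, -0.49 e.

Does the charge on O1 at the transition state go along with the barrier in this pair?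

In this pair the lower barrier in electronic energy above the separated molecules at ωB97M-V/def2-TZVP//B3LYP-D3(BJ)/def2-SVP in the gas phase goes with the more negative charge on O1 at the transition state.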